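Let us put on the board what the forecaster could see, and what it could not. It had the drawn reaction, `C[CH:4](O)/[CH:9]=[N:6]\[CH2:7]N>>C[CH2:4]O.N[CH:7]=[N+:6]=[CH-:9]`, the list of the bonds that change, the level and the medium. It had no energy, no length and no bond order from the calculation.

We read the drawing for ourselves. The reactant `C[CH:4](O)/[CH:9]=[N:6]\[CH2:7]N` carries a methyl group and a hydroxyl group on C4, and C4 is joined to the imine carbon C9. C9 is doubly bonded to N6, and N6 is singly bonded to C7, which bears an amino group and the hydrogen H7. On the product side the former H7 sits on C4, which gives `C[CH2:4]O`. What is left over is `[CH-:9]=[N+:6]=[CH:7]N`, drawn with a positive formal charge on N6 and a negative one on C9. The bond C4-H7 forms, C4-C9 breaks and C7-H7 breaks.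

Now the forecast. The forecaster reasoned that a neutral imine would have to turn into a charge-separated fragment with nothing around it to steady the charges. It expected the lost carbon-carbon bond to be only partly repaid by the new bond to hydrogen and by added multiple-bond character between carbon and nitrogen. The forecaster pictured H7 travelling through a five-membered cyclic arrangement, and it thought that this tighter arrangement should push the barrier up further. The forecaster thought that the hydroxyl and methyl groups on C4 would make that carbon a fair acceptor for H7, and that this should soften the barrier somewhat. From the costly product it inferred that the transition state should lie late and should already carry much of the product's charge separation. The forecaster pictured C4-C9 as stretched past the midpoint of its cleavage, and it expected H7 to have moved away from C7 by a clear margin.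

We turn to the geometry of the saddle point, one bond at a time. The carbon-carbon bond starts with C4-C9 at 1.53 Å at the reactant end of the path, and the optimised saddle point has C4-C9 at 2.57 Å at the transition state. For this distance, the forecast of 2.20 Å for C4-C9 is 0.37 Å shorter than the calculated value.

Next comes the bond that gives up the hydrogen. The calculation finds C7-H7 at 1.11 Å at the reactant end of the path and then C7-H7 at 1.25 Å at the transition state. The forecast of 1.40 Å for C7-H7 is 0.15 Å longer than the calculated value and counts as a hit. On the receiving side, the same structure shows C4-H7 at 1.54 Å.

How far along is each bond when we count in bond order? A word on terms: by bond order is meant the Wiberg bond order in the IAO basis, by charge the IAO charge, at B3LYP-D3(BJ)/def2-SVP. At the saddle point we find a C4-C9 bond order of 0.31 at the transition state and a C7-H7 bond order of 0.59. In terms of progress, C4-C9 has made 68% of its change in bond order, while C7-H7 has made 36% of its change in bond order. For the new bond, C4-H7 has made 36% of its change in bond order. Over the set, the three forming and breaking bonds have made 47% of their change in bond order on average. As to where the saddle point sits, the blind forecast that the transition state would be late does not hold: the saddle point is central.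

The height of the climb remains. For what comes now, energies are given in electronic energy at ωB97M-V/def2-TZVP//B3LYP-D3(BJ)/def2-SVP in the gas phase, unless something else is named, and a barrier is counted from the minimum at the reactant end of the path. The two ends of the path are separated by a reaction energy in electronic energy between the minima at the two ends of the path at ωB97M-V/def2-TZVP//B3LYP-D3(BJ)/def2-SVP in the gas phase that comes to 39.6 kcal/mol. The step itself faces a 90.9 kcal/mol barrier in electronic energy above the minimum at the reactant end of the path at ωB97M-V/def2-TZVP//B3LYP-D3(BJ)/def2-SVP in the gas phase. Set against that number, the blind forecast of 54.0 kcal/mol for the barrier in electronic energy above the minimum at the reactant end of the path at ωB97M-V/def2-TZVP//B3LYP-D3(BJ)/def2-SVP in the gas phase lies 36.9 kcal/mol under the calculated value.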